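Before any energy is trusted, look at what is drawn. The reactant `CO[C:7](=[O:2])[CH:3]=[O:4]` carries two carbonyl carbons side by side. C7 bears a methoxy group and the doubly bonded oxygen O2. Its neighbour C3 is an aldehyde carbon, holding H3 and the doubly bonded oxygen O4. The products are `[O+:4]#[C-:3]` and `C[O+]=[C-:7][OH:2]`. Reading one side against the other tells which bonds must change. C7-C3 breaks, and that separates the two fragments. C3-H3 breaks as well, and O2-H3 forms, so the aldehyde hydrogen ends on the ester's carbonyl oxygen. C7-O2 drops to a single bond, the bond from C7 to the methoxy oxygen rises to a double bond as drawn, and C3 keeps only O4, with C3-O4 rising to a triple bond.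

What has to be known about the saddle point itself? Four of the five named atoms, H3, O2, C7 and C3, form a ring there, while O4 stands outside that ring on C3.

A sceptic then asks what a barrier means before hearing one. The convention comes first: barriers are counted from the minimum at the reactant end of the path; unless something else is named they are given in electronic energy, in the gas phase, at B3LYP-D3(BJ)/def2-SVP. The saddle point and the minima on both sides were optimised at that level, and every other level is a single point on those geometries.

How high is the climb at the geometry's own level? The optimised structures yield a 60.7 kcal/mol barrier in electronic energy above the minimum at the reactant end of the path at B3LYP-D3(BJ)/def2-SVP in the gas phase. And where does the path end? The same treatment gives a reaction energy in electronic energy between the minima at the two ends of the path at B3LYP-D3(BJ)/def2-SVP in the gas phase that comes to 45.0 kcal/mol.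

How far does that number depend on the dispersion term? Leaving the term out, one obtains a 60.3 kcal/mol barrier in electronic energy above the minimum at the reactant end of the path at B3LYP/def2-SVP//B3LYP-D3(BJ)/def2-SVP in the gas phase. As for the difference, at B3LYP-D3(BJ)/def2-SVP, in electronic energy, the D3(BJ) dispersion term moves the barrier, counted from the minimum at the reactant end of the path, by 0.4 kcal/mol, which counts as about the same. For the two ends of the path the calculation finds a reaction energy in electronic energy between the minima at the two ends of the path at B3LYP/def2-SVP//B3LYP-D3(BJ)/def2-SVP in the gas phase that comes to 44.2 kcal/mol.

What does the next level make of the same saddle point? Here the result is a 60.6 kcal/mol barrier in electronic energy above the minimum at the reactant end of the path at M06-2X/def2-TZVP//B3LYP-D3(BJ)/def2-SVP in the gas phase. Set against the starting level, going from B3LYP-D3(BJ)/def2-SVP to M06-2X/def2-TZVP//B3LYP-D3(BJ)/def2-SVP, in electronic energy in the gas phase, moves the barrier, counted from the minimum at the reactant end of the path, by 0.1 kcal/mol, which counts as about the same. The companion quantity is a reaction energy in electronic energy between the minima at the two ends of the path at M06-2X/def2-TZVP//B3LYP-D3(BJ)/def2-SVP in the gas phase that comes to 37.3 kcal/mol.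

One level remains to be asked. It returns a 60.0 kcal/mol barrier in electronic energy above the minimum at the reactant end of the path at ωB97M-V/def2-TZVP//B3LYP-D3(BJ)/def2-SVP in the gas phase. It also has a reaction energy in electronic energy between the minima at the two ends of the path at ωB97M-V/def2-TZVP//B3LYP-D3(BJ)/def2-SVP in the gas phase that comes to 36.4 kcal/mol. What is the shift this time? In the calculation, going from B3LYP-D3(BJ)/def2-SVP to ωB97M-V/def2-TZVP//B3LYP-D3(BJ)/def2-SVP, in electronic energy in the gas phase, moves the barrier, counted from the minimum at the reactant end of the path, by 0.7 kcal/mol, which counts as about the same.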